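I start from the drawing: `C[C:7](=[CH2:5])[C:4](F)=[CH2:1].COC(=O)OC[CH:3]=[O:6]>>COC(=O)OC[C@H:3]1[CH2:5][C:7](C)=[C:4](F)[CH2:1][O:6]1`. C7 carries a methyl group. C4 carries a fluorine. These two atoms sit in the middle of a four-carbon chain, and C5 and C1 are its bare methylene ends. In the other molecule, C3 is an aldehyde carbon with one hydrogen. Next to C3 stands a methylene that bears a methyl carbonate group. O6 is the carbonyl oxygen.

Now the bonds. In the product, C5-C3 is a new bond and C1-O6 is a new bond. So two bonds form. C5-C7 drops to a single bond. C4-C1 drops to a single bond. C3-O6 drops to a single bond as well. C7-C4 rises to a double bond. The product holds a six-membered ring: O6, C3, C5, C7, C4, C1.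

The step drawn here, read from left to right, is a hetero-Diels-Alder reaction of a diene with a heterodienophile.

Next I need the saddle point. There the reacting atoms form a ring of six atoms, and the shape is exo. The saddle point and the minima on both sides were optimised at B3LYP-D3(BJ)/def2-SVP, in the gas phase. Every other level I use is a single point on those geometries.

What does each other level do to the barrier? How high is the barrier at each level? I leave both open for now. Before I count, one convention: unless something else is named, barriers are counted from the separated molecules and given in electronic energy, in the gas phase, at B3LYP-D3(BJ)/def2-SVP.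

I take the shifts one level at a time. Going from B3LYP-D3(BJ)/def2-SVP to B3LYP/6-31G(d)//B3LYP-D3(BJ)/def2-SVP, in electronic energy in the gas phase, raises the barrier, counted from the separated molecules, by 6.3 kcal/mol. I stay with that family of functional for one more step. Going from B3LYP-D3(BJ)/def2-SVP to B3LYP-D3(BJ)/def2-TZVP//B3LYP-D3(BJ)/def2-SVP, in electronic energy in the gas phase, raises the barrier, counted from the separated molecules, by 3.5 kcal/mol. Now a different functional, on the same basis set as the last. Going from B3LYP-D3(BJ)/def2-SVP to M06-2X/def2-TZVP//B3LYP-D3(BJ)/def2-SVP, in electronic energy in the gas phase, raises the barrier, counted from the separated molecules, by 6.7 kcal/mol. One more functional remains, again on that basis set. Going from B3LYP-D3(BJ)/def2-SVP to PBE0-D3(BJ)/def2-TZVP//B3LYP-D3(BJ)/def2-SVP, in electronic energy in the gas phase, moves the barrier, counted from the separated molecules, by 0.8 kcal/mol: the two values count as about the same.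

Now the barriers themselves. With the saddle point and the minima on both sides kept as optimised at B3LYP-D3(BJ)/def2-SVP, the barrier in electronic energy above the separated molecules in the gas phase comes to 20.4 kcal/mol at B3LYP-D3(BJ)/def2-SVP, 26.7 kcal/mol at B3LYP/6-31G(d), 23.9 kcal/mol at B3LYP-D3(BJ)/def2-TZVP, 27.1 kcal/mol at M06-2X/def2-TZVP and 21.2 kcal/mol at PBE0-D3(BJ)/def2-TZVP.

One question remains: how much energy separates the two sides at each level? I keep the same order. The calculation arrives at a reaction energy of -29.1 kcal/mol at B3LYP-D3(BJ)/def2-SVP in the gas phase, in electronic energy, between the separate, relaxed molecules of the two sides. The next level brings a reaction energy of -22.2 kcal/mol at B3LYP/6-31G(d)//B3LYP-D3(BJ)/def2-SVP in the gas phase, in electronic energy, between the separate, relaxed molecules of the two sides. Then comes a reaction energy of -21.3 kcal/mol at B3LYP-D3(BJ)/def2-TZVP//B3LYP-D3(BJ)/def2-SVP in the gas phase, in electronic energy, between the separate, relaxed molecules of the two sides. After that stands a reaction energy of -28.0 kcal/mol at M06-2X/def2-TZVP//B3LYP-D3(BJ)/def2-SVP in the gas phase, in electronic energy, between the separate, relaxed molecules of the two sides. The last entry in my order is a reaction energy of -31.2 kcal/mol at PBE0-D3(BJ)/def2-TZVP//B3LYP-D3(BJ)/def2-SVP in the gas phase, in electronic energy, between the separate, relaxed molecules of the two sides.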